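What happens in `c1ccc(-[c:3]2nc[cH:5][n:1][n:2]2)cc1.CS[C:9]#[CH:4]>>CS[c:9]1[c:3](-c2ccccc2)nc[cH:5][cH:4]1.[N:1]#[N:2]`, and how high is the barrier of this step?

Two bonds have to be made, C3-C9 and C5-C4, and two have to be broken, C3-N2 and N1-C5. The step drawn here, read from left to right, is a Diels-Alder reaction of a triazine or pyridazine with an alkyne in which dinitrogen leaves in the same kinetic step. From the saddle point the path followed at this level leads down to the aromatic ring and dinitrogen and passes the bicyclic adduct's geometry without stopping at a minimum.

Take the molecules one at a time. The triazine `c1ccc(-[c:3]2nc[cH:5][n:1][n:2]2)cc1` is a six-membered ring of three carbon and three nitrogen atoms. C3 and C5 stand opposite each other in that ring. On one side of the ring, N1 and N2 lie between them, with N2 bonded to C3 and N1 bonded to C5. On the other side lie the third nitrogen, bonded to C3, and a ring carbon bearing hydrogen, bonded to C5. C3 carries a phenyl ring, and C5 carries a hydrogen. The alkyne `CS[C:9]#[CH:4]` has two carbons joined by a triple bond: C9 carries a methylthio group through its sulfur, and C4 carries a hydrogen.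

The new bond C3-C9 joins the phenyl-bearing carbon to the sulfur-bearing carbon, and the new bond C5-C4 joins the two carbons that carry hydrogen. N1 and N2 leave bonded to each other as `N#N`, a triple-bonded molecule. What is new in `CS[c:9]1[cH:4][cH:5]cn[c:3]1-c1ccccc1` is a six-membered ring with one nitrogen, a pyridine ring, in which C9 and C4 stand side by side, C3 bears the phenyl ring, C9 the methylthio group, and C4 and C5 one hydrogen each.

One level throughout, B3LYP-D3(BJ)/def2-SVP, geometries and harmonic frequencies included; 298.15 K, ideal gases at 1 atm each; in this class two molecules meet at the saddle point; each barrier is taken from the separated molecules. The Gibbs free energy of activation is the electronic barrier plus the changes in zero-point energy and thermal enthalpy, plus the entropy term, which is minus the temperature times the change in entropy. For this step the calculation gives 17.7 kcal/mol in electronic energy and 30.9 kcal/mol in free energy: its correction is +13.2 kcal/mol. Two molecules become one unit at the saddle point, so free motion turns into vibration: the entropy term alone comes to +13.2 kcal/mol. Among 40 steps of this class the correction runs from +12.2 kcal/mol to +14.7 kcal/mol in four cases of five, with +13.8 kcal/mol as its median; the step told here lies inside that range. With 13.8 kcal/mol added, the electronic barrier met the barrier in free energy within 1.6 kcal/mol in at least four of five counted steps; the same serves for a further step of the class. Here: 31.5 kcal/mol by the sum, 30.9 kcal/mol by the calculation: 0.6 kcal/mol apart, inside the margin.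

How often such an estimate holds was counted on some computed cases of the class; for further cases it may hold less often.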